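Bonds to make and break, by label, in `CC[N+:9](=[CH2:5])[O-:1].O=C1OC[CH:8]=[CH:4]1>>CC[N:9]1[CH2:5][C@@H:4]2C(=O)OC[C@@H:8]2[O:1]1`: C5-C4 forms, O1-C8 forms, C5-N9 drops to a single bond, and C4-C8 drops to a single bond. As drawn, from left to right, this step is a 1,3-dipolar cycloaddition of a nitrone to an alkene. Now the partners, for later me. `[CH2:5]=[N+:9]([O-:1])CC` is the nitrone: N9 carries the positive charge and an ethyl group, O1 on N9 carries the negative charge, and the double bond from N9 runs to C5, a methylene end. `O=C1[CH:4]=[CH:8]CO1` is a five-membered cyclic ester with one ring double bond, C4-C8. Each of these two alkene carbons bears one hydrogen. C4 is joined to the carbonyl carbon of the ester group; C8 is joined to the ring methylene, whose other neighbour is the ring oxygen. New in `CC[N:9]1[CH2:5][C@@H:4]2C(=O)OC[C@@H:8]2[O:1]1`: a five-membered ring of O1, N9, C5, C4 and C8, fused to the ester ring along C4-C8. N9 and O1 are now uncharged, and C4 and C8 are stereocentres. In this class two molecules meet at the saddle point; level, geometries and harmonic frequencies: B3LYP-D3(BJ)/def2-SVP, gas phase; both barriers count from the separated molecules. The zero-point energy is the vibrational energy left at absolute zero; the saddle point's share less the starting point's is added to the electronic barrier. +1.5 kcal/mol: that is the correction of this step, whose barrier is 3.3 kcal/mol in electronic energy and 4.8 kcal/mol with zero-point energy. 319 steps counted for the class: a median correction of +1.6 kcal/mol, four in five between +1.2 kcal/mol and +1.9 kcal/mol; this step's correction lies inside that range. An estimate for a further step of the class: its electronic barrier and 1.6 kcal/mol on top, give or take 0.4 kcal/mol; at least four counted steps in five bear that out. The rule's answer for this step is 4.9 kcal/mol, the calculated barrier 4.8 kcal/mol; they part by 0.1 kcal/mol: inside the margin.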